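`C[N:8]=[N+:2]=[N-:7].C[C:3](C)=[CH:5]C1CCC1`

What does putting a cyanomethyl group in place of the methyl group on N8 do to the cycloaddition of an azide to the alkene `CC(C)=CC1CCC1`?

As drawn, the methyl member is `C[N:8]=[N+:2]=[N-:7].C[C:3](C)=[CH:5]C1CCC1>>C[N:8]1[N:2]=[N:7][C@H:5](C2CCC2)[C:3]1(C)C`, and the cyanomethyl member has the azide `N#CC[N:8]=[N+:2]=[N-:7]` in place of `C[N:8]=[N+:2]=[N-:7]`. C3 carries two methyl groups, and C5 carries a hydrogen and a cyclobutyl ring. At the azide, N8 bears the varied group and N7 is the bare terminal nitrogen. N8-C3 forms and N7-C5 forms, and a ring of five atoms closes through N2. The change stands on an atom that gains a bond, and the cyano group sits one carbon away from that atom.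

The forecaster reasoned that the alkyl-substituted alkene would give electron density to the azide. It reasoned that a cyano group one carbon from N8 would pull electron density inductively and would bring down the azide's accepting orbital. On that reasoning the cyanomethyl azide should have the lower barrier. The forecaster expected the effect to be damped because the cyano group would stand out of conjugation with the azide nitrogens.

The setting, unless another is named: electronic energy, ωB97M-V/def2-TZVP//B3LYP-D3(BJ)/def2-SVP, the gas phase, with a barrier measured from the separated molecules. Concerning the direction of the change, the blind forecast that the cyanomethyl member would have the lower barrier holds: the barrier in electronic energy above the separated molecules at ωB97M-V/def2-TZVP//B3LYP-D3(BJ)/def2-SVP in the gas phase for the cyanomethyl member, 17.5 kcal/mol, is lower than that for the methyl member, 20.4 kcal/mol. The blind forecast of 1.5 kcal/mol for the gap by which the cyanomethyl member would lie below the other, both barriers taken in electronic energy above the separated molecules at ωB97M-V/def2-TZVP//B3LYP-D3(BJ)/def2-SVP in the gas phase, came out 1.4 kcal/mol too small, which counts as a hit. In the calculation, the barrier in electronic energy above the separated molecules at ωB97M-V/def2-TZVP//B3LYP-D3(BJ)/def2-SVP in the gas phase of the methyl member lies 2.9 kcal/mol above that of the cyanomethyl member.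

Now the two transition states. Charges are IAO charges and bond orders are Wiberg bond orders in the IAO basis, at B3LYP-D3(BJ)/def2-SVP. The transition state is early in both members. The group stands on N8. The bond to ask about next is N8-C3. N8-C3 at the transition state of the methyl member, 2.21 Å, is shorter than that bond at the transition state of the cyanomethyl member, 2.26 Å. Within the methyl member, N8-C3 at the transition state of the methyl member, 2.21 Å, is longer than N7-C5, 2.14 Å. Within the cyanomethyl member, N8-C3 at the transition state of the cyanomethyl member, 2.26 Å, is longer than N7-C5, 2.13 Å. For the remaining bond and the alkene carbons, the two members are about the same in the N7-C5 distance, the charge on C3 and the charge on C5, all at the transition state.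

The azide nitrogens can be set side by side as well. At the substituted end, the charge on N8 at the transition state of the methyl member, -0.22 e, is more positive than that at the transition state of the cyanomethyl member, -0.25 e. At the terminal end, the charge on N7 at the transition state of the methyl member, -0.19 e, is more negative than that at the transition state of the cyanomethyl member, -0.15 e.

The step ends in the five-membered ring of the product. For that end of the path, the reaction energy in electronic energy between the separate, relaxed molecules of the two sides at ωB97M-V/def2-TZVP//B3LYP-D3(BJ)/def2-SVP in the gas phase for the cyanomethyl member, -35.2 kcal/mol, is lower than that for the methyl member, -33.5 kcal/mol. Finally, the barrier in electronic energy above the separated molecules at B3LYP-D3(BJ)/def2-SVP in the gas phase for the cyanomethyl member, 11.0 kcal/mol, is lower than that for the methyl member, 14.1 kcal/mol.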